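Notes to self on the hydrogen shift in `N#C[C@H]1[C@H:2]2CC[N:7]21`. Start with what the drawing shows. C2 and N7 are the two bridgehead atoms, bonded directly to each other and shared by a three-membered and a four-membered ring. C2 carries H2. N7 carries no hydrogen. The cyano group sits on the third atom of the small ring, a carbon joined to both C2 and N7. With labels, the step is `N#C[C@@H]1[N:7]2CC[C@H:2]12>>N#C[C@@H]1[NH+:7]2CC[C-:2]12`.

Two bonds change. C2-H2 breaks. N7-H2 forms. No bond of the ring skeleton is touched, and the product `N#C[C@H]1[C-:2]2CC[NH+:7]21` is drawn with a positive charge on N7 and a negative charge on C2. The reacting atoms C2, N7 and H2 make a ring of three atoms at the transition state.

What would one expect from the drawing alone? The forecaster reasoned that H2 would have to be shared between two atoms that stay bonded to each other, at a very acute angle at the hydrogen. It thought that this arrangement should give poor overlap for the migrating hydrogen and should make the shift costly. The forecaster argued that the product should lie high above the reactant, since the negative carbon would have no stabilising group directly on it. The forecaster concluded that so endothermic a step should have a late transition state. It reasoned that the loss of one bond and the making of the other would be the same motion of one hydrogen, so the two should change together. The forecaster pictured no plateau and no hidden second event, so it expected a path in one stage.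

Conventions, set down once: energies are given in electronic energy at B3LYP-D3(BJ)/def2-SVP in the gas phase, unless something else is named, and a barrier is counted from the minimum at the reactant end of the path. Also, by bond order is meant the Wiberg bond order in the IAO basis.

Now along the path, from the reactant end. The thing to look at is where H2 stands between its two partners. By the calculation, 23% into the stretch of the path in which the bonds change, the electronic energy at B3LYP-D3(BJ)/def2-SVP in the gas phase stands at 55.3 kcal/mol above the minimum at the reactant end of the path; N7-H2 is 1.47 Å long (bond order 0.17), C2-H2 is 1.18 Å long (0.74).

Next question: how high is the top? The calculation gives a barrier of 62.9 kcal/mol in electronic energy above the minimum at the reactant end of the path at B3LYP-D3(BJ)/def2-SVP in the gas phase. A second level on the same geometry gives a barrier of 62.1 kcal/mol in electronic energy above the minimum at the reactant end of the path at ωB97M-V/def2-TZVP//B3LYP-D3(BJ)/def2-SVP in the gas phase. On the height, the blind forecast of 60.0 kcal/mol for the barrier in electronic energy above the minimum at the reactant end of the path at B3LYP-D3(BJ)/def2-SVP in the gas phase came out 2.9 kcal/mol too low.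

Where on the path does that top lie? By the calculation, the transition state comes at 47% of the stretch of the path in which the bonds change. On the position, the blind forecast that the transition state would be late does not hold: judged by how far the bond changes have come, the transition state is central.

Do the two bonds to H2 change one after the other? By the calculation, C2-H2 reaches half of its change at 44% of the stretch of the path in which the bonds change, and N7-H2 reaches half of its change at 46% of that stretch. On the sequence, the blind forecast that the two bonds would change together along the path is left without a verdict here.

Then on to the product end, again watching H2 and its two partners. By the calculation, 94% into the stretch of the path in which the bonds change, the electronic energy at B3LYP-D3(BJ)/def2-SVP in the gas phase stands at 54.1 kcal/mol above the minimum at the reactant end of the path; N7-H2 is 1.03 Å long (bond order 0.83), C2-H2 is 1.84 Å long (0.06).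

On the shape of the whole path, the blind forecast that the path would run in one stage holds: the path has a single stage.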